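How do I read this azide and this alkyne forward, from the drawing to the new ring?

Good question. Take it slowly, and begin with the drawing itself, keeping the labels in view: `C=CC[N:4]=[N+:7]=[N-:9].Clc1ccc([C:5]#[CH:6])cc1>>C=CC[n:4]1[n:7][n:9][c:5](-c2ccc(Cl)cc2)[cH:6]1`. On the left, `C=CC[N:4]=[N+:7]=[N-:9]` holds a chain of three nitrogens. N4 is the nitrogen that carries the allyl group, joined through a methylene carbon, and the other end of that group is a carbon-carbon double bond that is drawn alike on both sides. N7 sits in the middle of the chain with a formal plus charge, and N9 stands at the free end with a formal minus charge. The other partner, `[CH:6]#[C:5]c1ccc(Cl)cc1`, has a triple bond between C5 and C6. C5 carries the para-chlorophenyl ring, with the chlorine across that ring from C5. C6 is the terminal carbon and holds one hydrogen.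

Now compare the right-hand side. N4 is bonded to C6 and N9 is bonded to C5, so two bonds form, N4-C6 and N9-C5. The allyl group stays on N4, the chlorophenyl ring stays on C5, and the hydrogen stays on C6. N4-N7, N7-N9 and C6-C5 all stand in the new ring as drawn. The product holds a five-membered ring of three nitrogens and two carbons. Read its labels around: N4, N7, N9, C5, C6, and back to N4.

The step drawn here, read from left to right, is a 1,3-dipolar cycloaddition of an azide to an alkyne.

For heights and distances we turn to the calculation, and we walk the path from the reactant end. One convention comes with the energies: here the level is B3LYP-D3(BJ)/def2-SVP in the gas phase, energies are told in electronic energy and a barrier is measured from the complex of the two partners, save where something else is named. A second convention, for the bonds: charges are IAO charges and bond orders are Wiberg bond orders in the IAO basis.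

Take the atoms N4 and C6, and the atoms N9 and C5. 1% into the stretch of the path in which the bonds change, the electronic energy at B3LYP-D3(BJ)/def2-SVP in the gas phase stands at 13.7 kcal/mol above the complex of the two partners; N4-C6 is 2.43 Å long (bond order 0.08), N9-C5 is 2.61 Å long (0.06).

Where does the transition state lie? The transition state lies at 30% of the stretch of the path in which the bonds change.

How high is that transition state? The calculation finds a 19.6 kcal/mol barrier in electronic energy above the complex of the two partners at B3LYP-D3(BJ)/def2-SVP in the gas phase. Beside it stands a 23.6 kcal/mol barrier in electronic energy above the complex of the two partners at ωB97M-V/def2-TZVP//B3LYP-D3(BJ)/def2-SVP in the gas phase.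

How far have the bond changes come at that point? Judged by how far the bond changes have come at the transition state, 21% on average (under 40% early, over 60% late), the transition state is early; the per cent of the stretch says where it lies on the way, which is another measure. The path has a single stage.

Now return to N4-C6 and N9-C5. 50% into the stretch of the path in which the bonds change, the electronic energy at B3LYP-D3(BJ)/def2-SVP in the gas phase stands at 12.9 kcal/mol above the complex of the two partners; N4-C6 is 1.93 Å long (bond order 0.59), N9-C5 is 2.03 Å long (0.55).

At 50% of that stretch the path is not yet at its end: the energy there lies 83.5 kcal/mol above the minimum at the product end of the path. For the whole step, the calculation gives a reaction energy of -70.6 kcal/mol in electronic energy between the minima at the two ends of the path at B3LYP-D3(BJ)/def2-SVP in the gas phase.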